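`C[N-:7][N+:2]#[C:5]c1ccc([N+](=O)[O-])cc1.C[C:8]#[CH:1]`

A methyl group on N7, a para-nitrophenyl group on C5, a methyl group on C8 and a hydrogen on C1: these are the groups at the reacting atoms in `C[N-:7][N+:2]#[C:5]c1ccc([N+](=O)[O-])cc1.C[C:8]#[CH:1]>>C[n:7]1[n:2][c:5](-c2ccc([N+](=O)[O-])cc2)[c:8](C)[cH:1]1`. As drawn, from left to right, this step is a 1,3-dipolar cycloaddition of a nitrile imine to an alkyne. The nitrile imine `C[N-:7][N+:2]#[C:5]c1ccc([N+](=O)[O-])cc1` has a chain of three atoms, N7, N2 and C5. Its formal negative charge stands on N7, the atom that bears the methyl group, and its formal positive charge stands on the middle atom N2, which is joined to C5 by a triple bond. C5 is attached directly to the benzene ring, and the nitro group stands para to that attachment. The alkyne `C[C:8]#[CH:1]` is propyne, with C8 and C1 joined by a triple bond; C1 is the terminal carbon with its hydrogen, and C8 is the carbon with the methyl group. Two bonds form as drawn: C5-C8 joins the aryl-bearing end of the chain to the methyl-bearing alkyne carbon, and N7-C1 joins the methyl-bearing nitrogen to the terminal alkyne carbon. The product `C[n:7]1[n:2][c:5](-c2ccc([N+](=O)[O-])cc2)[c:8](C)[cH:1]1` is a pyrazole, and its new five-membered ring closes through these two bonds. C5-N2 and C8-C1, drawn triple in the reactants, are ring bonds there, and neither N7 nor N2 carries a formal charge. The geometries come from B3LYP-D3(BJ)/def2-SVP; the barriers, electronic energies in the gas phase, count from the separated molecules. At B3LYP/def2-SVP this step's barrier is 13.5 kcal/mol, at B3LYP-D3(BJ)/def2-SVP 6.2 kcal/mol: a move by -7.3 kcal/mol. The class's own record, 112 steps computed alike: a median move of -6.0 kcal/mol, eight of ten from -7.6 kcal/mol to -4.8 kcal/mol: this step lies inside that span. Take the barrier at B3LYP/def2-SVP of a next step computed alike and add the median of its class; the barrier at B3LYP-D3(BJ)/def2-SVP should lie within 1.6 kcal/mol of that: in the class itself that held for eight of ten or more of the steps. With nothing added this step's barrier at B3LYP/def2-SVP lies 7.3 kcal/mol from the one at B3LYP-D3(BJ)/def2-SVP; the class's median brings it to 7.5 kcal/mol, which is 1.3 kcal/mol off: within the allowance. This step is not among the 112 steps counted.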